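`CO[C@H:8]1[CH:9]=[C:2](c2cccnc2)[C:1]1=O`

The one bond that has to be broken is C1-C8, and no bond has to be made between atoms that are unbonded at the start. In the same step, C9-C8 rises to a double bond, C1-C2 rises to a double bond and C2-C9 drops to a single bond. The reactant is `CO[C@H:8]1[CH:9]=[C:2](c2cccnc2)[C:1]1=O`. Its ring is four-membered and all carbon, and it is a cyclic ketone. Going round this ring, C1 carries the carbonyl oxygen, C2 carries a pyridine ring, C9 carries one hydrogen, and C8 carries a methoxy group and one hydrogen. C8 is the saturated ring carbon and a stereocentre, and its ring neighbours are C1 and C9. The pyridine ring is attached through a carbon that has one ring carbon between it and the ring nitrogen, and that nitrogen is bonded to none of the labelled atoms. The product is `CO/[CH:8]=[CH:9]\[C:2](c1cccnc1)=[C:1]=O`, an open chain whose four labelled carbons run in the order C8, C9, C2, C1, with the oxygen at the C1 end. The methoxy group stays on C8, which is now the far end of the chain, keeps its one hydrogen and is no longer a stereocentre. C9 keeps its hydrogen and stands between C8 and C2. The pyridine ring stays on C2, the chain carbon next to C1. C1 ends with two neighbours only, C2 and its oxygen, and bears neither hydrogen nor any other group.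

A card of this reaction's class is counted over 45 reactions that we have computed ourselves, each with a path that joins its two ends; each is, as drawn, an electrocyclic ring opening of a cyclobutenone to a vinylketene; all of them lie outside the larger kinds of reactant in this class, and have an aryl or hetaryl group as their varied group. The level is ωB97M-V/def2-TZVP//B3LYP-D3(BJ)/def2-SVP in the gas phase, the energies are electronic, and a barrier counts from the minimum at the reactant end of the path. The card's barriers have a median of 26.0 kcal/mol; eight of ten lie between 21.7 kcal/mol and 32.7 kcal/mol. With each member left out in turn, the median of the others misses its barrier by 3.2 kcal/mol on the mean and comes within two kcal/mol for 42% of them. This reaction's own estimate, made without it, is 25.9 kcal/mol. The barrier from the calculation itself is 36.7 kcal/mol. Against the card's middle eight tenths this barrier lies over the span's upper end. At 10.8 kcal/mol too low, the estimate's miss is larger than the card's mean error of 3.2 kcal/mol. At the saddle point, for C1-C8 the card's middle eight tenths run from 2.09 Å to 2.17 Å, the card's estimate is 2.13 Å, the calculated length 2.11 Å. Judged by how far the bond changes have come, the transition state is central.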